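`CC[N+:8](=[CH2:9])[O-:1].CCOC[C:3]#[CH:4]>>CCOC[C:3]1=[CH:4][CH2:9][N:8](CC)[O:1]1`

`CC[N+:8](=[CH2:9])[O-:1].FC[C:3]#[CH:4]>>CC[N:8]1[CH2:9][CH:4]=[C:3](CF)[O:1]1`

The two reactions drawn here belong to one class: read from left to right, each is a 1,3-dipolar cycloaddition of a nitrone to an alkyne.

The one change between the two structures sits on the alkyne: the ethoxy member has an ethoxy group on the methylene carbon attached to C3, and the fluoro member has a fluorine atom on that carbon. Everything else is drawn alike. The nitrone is the same molecule in both: C9 is a methylene end double-bonded to N8, N8 carries an ethyl group and the formal positive charge, and O1, single-bonded to N8, carries the formal negative charge. The alkyne is terminal: C4 bears a hydrogen, C3 bears the substituted methylene. In both reactions C9-C4 forms and O1-C3 forms, so two new bonds join the molecules; no bond is drawn as breaking. C9-N8 drops to a single bond, and C4-C3 goes from triple to double. The changed group thus stands on the carbon next to C3, an atom that gains a bond, and on no reacting atom itself. Each product is a neutral five-membered ring, running O1, N8, C9, C4, C3, with the ethyl group on N8 and the changed side chain on C3.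

One set of geometries, from B3LYP-D3(BJ)/def2-SVP, serves both levels; every barrier below is an electronic energy in the gas phase; gaps of 1.0 kcal/mol or less are left uncalled; both members' barriers are counted from the separated molecules.

At M06-2X/def2-TZVP the calculation gives 13.3 kcal/mol for the ethoxy member and 10.8 kcal/mol for the fluoro member: the fluoro member has the lower barrier, by 2.5 kcal/mol.

At ωB97M-V/def2-TZVP, the ethoxy member has a barrier of 12.5 kcal/mol and the fluoro member one of 10.0 kcal/mol; the fluoro member's is the lower by 2.5 kcal/mol.

Between M06-2X/def2-TZVP and ωB97M-V/def2-TZVP the two barriers move by -0.8 kcal/mol (the ethoxy member) and -0.8 kcal/mol (the fluoro member): taken as the fluoro member's barrier less the ethoxy member's, the gap is -2.5 kcal/mol before the change and after, the same to the tenth.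

Among 292 counted pairs that 296 reactions of the class form, a single barrier moves by a median of 1.2 kcal/mol, the gap of a pair by a median of 0.2 kcal/mol, signs left aside; eight of ten gaps stay within 0.3 kcal/mol; the order that is called at M06-2X/def2-TZVP, in 196 pairs, stands at ωB97M-V/def2-TZVP in 182, is turned round in none and is too close to call in 14; this pair is among those counted.

As for a further pair of this class, the estimate of the gap at ωB97M-V/def2-TZVP is the gap at M06-2X/def2-TZVP, to within 0.3 kcal/mol in eight cases of ten; a single barrier is another matter: its median move, 1.2 kcal/mol, is at least twice the gap's, 0.2 kcal/mol; what is counted is what the change of level does to a pair's gap, not the error of either level.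

This pair's own move of the gap, 0.0 kcal/mol, lies within the 0.3 kcal/mol that covers eight cases of ten; the order of the two holds, with the fluoro member the lower at M06-2X/def2-TZVP as at ωB97M-V/def2-TZVP.

How often such an estimate holds was counted on some computed cases of the class; for further cases it may hold less often.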